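Put yourself where the forecaster stood. The forecaster could see the structures, the bonds that change, the level and the medium, and it could see no number from the calculation. So let us begin with the drawing, the one thing you share with it.

Take the step as drawn: `C[C:6]1=[C:1](C(F)F)[CH2:3]C[CH2:4]1>>C[C:6]1=[CH:4]C[CH:3]=[C:1]1C(F)F.[H][H]`.

The step drawn here, read from left to right, is a loss of dihydrogen from a five-membered ring (a 1,4-elimination across the ring).

What can you read off the drawing? The ring carries a double bond between C1 and C6. C1 bears the difluoromethyl group and C6 bears the methyl group. C3 is joined to C1, C4 is joined to C6, and a methylene group links C3 and C4 on the other side of the ring. H3 stands on C3 and H4 stands on C4. Which bonds must change? H3-C3 and C4-H4 break, and H3-H4 forms. In the product, C3-C1 and C6-C4 are drawn as double bonds, and C1-C6 drops to a single bond.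

What would you do with that, given no computer? The forecaster reasoned that two strong carbon-hydrogen bonds would be traded for one hydrogen-hydrogen bond and one extra carbon-carbon pi bond. It reasoned that the step would be strongly uphill in enthalpy. The forecaster expected the released small molecule to repay only part of that cost in entropy. The forecaster judged that the methyl and difluoromethyl groups should stabilise the product a little. The forecaster concluded that the barrier should lie somewhat under that of the ring without these groups.

And what would the transition state look like? The forecaster reasoned that the hydrogen-hydrogen bond would form only once both carbon-hydrogen bonds were substantially broken. It reasoned that an uphill step should have a transition state resembling the products. The forecaster expected H3-C3 to be strongly stretched at that point. H3-H4 would be only slightly longer there than in free dihydrogen. The forecaster concluded that the transition state would be late.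

Now leave the forecast and open the calculation. How high is the climb?

Unless something else is named, barriers are counted from the minimum at the reactant end of the path and given in free energy (harmonic, 1 M), in the gas phase, at ωB97X-D/def2-SVP//B3LYP-D3(BJ)/def2-SVP.

For this step the calculation gives a barrier that comes to 62.6 kcal/mol in free energy (harmonic, 1 M) above the minimum at the reactant end of the path at ωB97X-D/def2-SVP//B3LYP-D3(BJ)/def2-SVP in the gas phase.

The blind forecast of 60.0 kcal/mol for the barrier in free energy (harmonic, 1 M) above the minimum at the reactant end of the path at ωB97X-D/def2-SVP//B3LYP-D3(BJ)/def2-SVP in the gas phase was 2.6 kcal/mol too low.

And the step as a whole? It carries a reaction energy that comes to 26.3 kcal/mol in free energy (harmonic, 1 M) between the minima at the two ends of the path at ωB97X-D/def2-SVP//B3LYP-D3(BJ)/def2-SVP in the gas phase.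

Let us go to the bonds themselves, one at a time. You start from H3-C3 measuring 1.11 Å at the reactant end of the path and C4-H4 measuring 1.11 Å. Then comes H3-C3 measuring 1.56 Å at the transition state.

The forecast of 1.45 Å for H3-C3 was 0.11 Å too short.

The other departing hydrogen gives C4-H4 measuring 1.57 Å. What about the new bond between the two hydrogens? Its end point is H3-H4 measuring 0.76 Å at the product end of the path. The optimised saddle structure has H3-H4 measuring 0.99 Å at the transition state.

The forecast of 1.00 Å for H3-H4 was 0.01 Å too long, which counts as a hit.

Lengths alone leave open how far each bond has come, so you need a second measure.

By bond order is meant the Wiberg bond order in the IAO basis, by charge the IAO charge, at B3LYP-D3(BJ)/def2-SVP.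

The three bonds of the drawing stand with H3-C3 with a bond order of 0.40 at the transition state, C4-H4 with a bond order of 0.39 and H3-H4 with a bond order of 0.48. Inside the ring you find C3-C1 with a bond order of 1.36, C6-C4 with a bond order of 1.37 and C1-C6 with a bond order of 1.42.

Can you follow the two hydrogens by their charges as well? Take H3, which carries 0.13 e on H3 at the reactant end of the path and then 0.01 e on H3 at the transition state. Take H4, with 0.12 e on H4 at the reactant end of the path and then 0.02 e on H4 at the transition state.

How far along is each bond, then? H3-H4 has covered 49% of the way to its product bond order. H3-C3 has covered 57% of the way to its product bond order, and C4-H4 has covered 58% of the way to its product bond order. Along the path C4-H4 and H3-C3 change together.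

Finally, the look of the transition state as a whole. On average the three forming and breaking bonds stand at 55% of their change in bond order at the transition state, with a synchronicity of 0.95 at the transition state. Along the path the bonds change in one stage.

The blind forecast that the transition state would be late does not hold: this is a central transition state.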